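`O=[c:5]1[o:3][n:7][c:2]([CH2:6]c2ccc(-c3ccoc3)cc2)[o:9]1`

Reading the drawing first. The reactant holds a five-membered ring. C5 is the ring's carbonyl carbon and sits between O3 and O9. O3 is tied to N7, N7 to C2, and C2 closes the ring through O9. Outside the ring, C2 carries the methylene carbon C6, and C6 sits on a benzene ring with a furan ring at its para position.

The reaction as drawn: `O=[c:5]1[o:3][n:7][c:2]([CH2:6]c2ccc(-c3ccoc3)cc2)[o:9]1>>O=[C:5]=[O:3].c1cc(-c2ccc([CH2:6][N:7]=[C:2]=[O:9])cc2)co1`. As drawn, from left to right, this step is a loss of carbon dioxide from a dioxazolone to an isocyanate (the Lossen type).

Bookkeeping on the bonds: C6-N7 forms, while C6-C2, N7-O3 and C5-O9 break. C2-O9 rises to a double bond, and O3-C5 rises to a double bond too. So C5 leaves with O3 and its carbonyl oxygen as carbon dioxide, and C6, N7, C2 and O9 stay on the benzene ring as the isocyanate. One molecule gives two.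

From the structures one would expect all of this in one concerted event. The forecaster reasoned that carbon dioxide would leave as a very stable fragment. It reasoned that the isocyanate would bring two strong double bonds, so the energy change should run clearly downhill. The forecaster expected N7-O3 to be the first and costliest bond to go. The forecaster thought the arene on C6 would help the migration. It judged that breaking three bonds at once would still demand activation energy.

Now the numbers. For all of them, unless something else is named, an energy here is an electronic energy at ωB97M-V/def2-TZVP on geometries from B3LYP-D3(BJ)/def2-SVP in the gas phase, and a barrier is counted from the minimum at the reactant end of the path. For the climb to the saddle point, the calculation gives a barrier in electronic energy above the minimum at the reactant end of the path at ωB97M-V/def2-TZVP//B3LYP-D3(BJ)/def2-SVP in the gas phase that comes to 41.8 kcal/mol. The blind forecast of 31.0 kcal/mol for the barrier in electronic energy above the minimum at the reactant end of the path at ωB97M-V/def2-TZVP//B3LYP-D3(BJ)/def2-SVP in the gas phase lies 10.8 kcal/mol under the calculated value.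

Same saddle point, other kinds of energy. Counting vibrations at their zero point, the step has a barrier in electronic energy with zero-point energy above the minimum at the reactant end of the path at ωB97M-V/def2-TZVP//B3LYP-D3(BJ)/def2-SVP in the gas phase that comes to 38.6 kcal/mol.

The enthalpy of activation is the enthalpy difference between the saddle point and the reactant minimum: electronic energy plus zero-point energy, thermal energy and the pressure-volume term. On that count, the step shows a barrier in enthalpy above the minimum at the reactant end of the path at ωB97M-V/def2-TZVP//B3LYP-D3(BJ)/def2-SVP in the gas phase that comes to 39.3 kcal/mol.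

Moving on to free energy, the calculation arrives at a barrier in free energy (harmonic, 1 atm) above the minimum at the reactant end of the path at ωB97M-V/def2-TZVP//B3LYP-D3(BJ)/def2-SVP in the gas phase that comes to 38.0 kcal/mol. The low-mode treatment yields a barrier in free energy (low modes after Grimme, 1 atm) above the minimum at the reactant end of the path at ωB97M-V/def2-TZVP//B3LYP-D3(BJ)/def2-SVP in the gas phase that comes to 38.0 kcal/mol. Swapping the standard state yields a barrier in free energy (harmonic, 1 M) above the minimum at the reactant end of the path at ωB97M-V/def2-TZVP//B3LYP-D3(BJ)/def2-SVP in the gas phase that comes to 38.0 kcal/mol. Both changes at once yield a barrier in free energy (low modes after Grimme, 1 M) above the minimum at the reactant end of the path at ωB97M-V/def2-TZVP//B3LYP-D3(BJ)/def2-SVP in the gas phase that comes to 38.0 kcal/mol.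

Now the level, on unchanged geometries. With the saddle point and the minima on both sides kept as optimised at B3LYP-D3(BJ)/def2-SVP, the barrier in electronic energy above the minimum at the reactant end of the path in the gas phase comes to 37.0 kcal/mol at B3LYP-D3(BJ)/def2-SVP, 43.1 kcal/mol at PBE0-D3(BJ)/def2-TZVP, 45.3 kcal/mol at ωB97X-D/def2-SVP, 42.7 kcal/mol at ωB97X-D/def2-TZVP and 41.8 kcal/mol at ωB97M-V/def2-TZVP. Taking the shifts one at a time, set against B3LYP-D3(BJ)/def2-SVP, PBE0-D3(BJ)/def2-TZVP//B3LYP-D3(BJ)/def2-SVP raises the barrier, counted from the minimum at the reactant end of the path, by 6.1 kcal/mol, both in electronic energy in the gas phase. Next in line, set against B3LYP-D3(BJ)/def2-SVP, ωB97X-D/def2-SVP//B3LYP-D3(BJ)/def2-SVP raises the barrier, counted from the minimum at the reactant end of the path, by 8.3 kcal/mol, both in electronic energy in the gas phase. And for the remaining one, set against B3LYP-D3(BJ)/def2-SVP, ωB97X-D/def2-TZVP//B3LYP-D3(BJ)/def2-SVP raises the barrier, counted from the minimum at the reactant end of the path, by 5.7 kcal/mol, both in electronic energy in the gas phase.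

Last, where the step leads. The step delivers a reaction energy in electronic energy between the minima at the two ends of the path at ωB97M-V/def2-TZVP//B3LYP-D3(BJ)/def2-SVP in the gas phase that comes to -39.9 kcal/mol. The geometry's own level assigns it a reaction energy in electronic energy between the minima at the two ends of the path at B3LYP-D3(BJ)/def2-SVP in the gas phase that comes to -44.7 kcal/mol. The blind forecast of -52.0 kcal/mol for the reaction energy in electronic energy between the minima at the two ends of the path at ωB97M-V/def2-TZVP//B3LYP-D3(BJ)/def2-SVP in the gas phase lies 12.1 kcal/mol under the calculated value.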